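Which bonds change in the step `COC(=O)[C:8]1=[C:3](c2ncco2)[N:5](C)[C:4](=[O:1])[C:6]1=[O:10]>>COC(=O)[C:8](/[C:3](c1ncco1)=[N:5]/C)=[C:6]=[O:10].[C-:4]#[O+:1]`, and what stands at the atoms that carry those changes?

Two bonds have to break, N5-C4 and C4-C6, and C4 is the atom they share. As drawn, from left to right, this step is a loss of carbon monoxide from a pyrrole-2,3-dione to an imidoylketene.

The left side is one molecule, built on a five-membered ring of N5, C4, C6, C8 and C3. C4 carries O1 as a carbonyl group and, being bonded to N5 as well, belongs to an amide group within the ring. C6 carries O10 as a further carbonyl group and stands directly beside C4. C8-C3 is the carbon-carbon double bond of the ring. C8 bears the methyl ester group. C3 bears an oxazole ring, attached through the carbon that lies between the oxazole nitrogen and the oxazole oxygen. N5 bears a methyl group.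

The right side holds two molecules. One is carbon monoxide, made up of C4 and O1 alone, drawn with a triple bond between them, a formal negative charge on C4 and a formal positive charge on O1. The other is an open chain. Each bond drawn in it joins atoms that were already bonded on the left side. N5-C3 rises to a double bond, and N5 is now bonded to C3 and its methyl group alone. C8-C3 drops to a single bond. C6-C8 rises to a double bond, and C6 becomes the central carbon of the ketene group, with O10 at its end.

One set of geometries, optimised at B3LYP-D3(BJ)/def2-SVP, serves both levels; electronic energies in the gas phase are used throughout; each reaction energy is taken between the separate, relaxed molecules of the two sides. The reaction energy of this step is 34.6 kcal/mol at B3LYP/def2-SVP, 38.5 kcal/mol at B3LYP-D3(BJ)/def2-SVP: the reaction energy shifts by +3.9 kcal/mol. Over 226 counted steps of this class, the shift has a median of +3.9 kcal/mol, eight of ten from +3.4 kcal/mol to +4.2 kcal/mol; this step is among those counted and lies inside that span. For a further step in this class, the reaction energy at B3LYP-D3(BJ)/def2-SVP is estimated as the one at B3LYP/def2-SVP plus 3.9 kcal/mol, allowing 0.5 kcal/mol, as far as that span reaches from the median; it is the shift's spread that the margin measures: how near either level comes to the true value is another matter. On this step 34.6 kcal/mol plus 3.9 kcal/mol gives 38.5 kcal/mol, which is the value computed at B3LYP-D3(BJ)/def2-SVP to the tenth. This step's reaction energy is better taken from ωB97M-V/def2-TZVP, which on the same geometries gives +26.9 kcal/mol.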